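`COC(=O)[C:5]1=[CH:7][CH:4]=[CH:3][CH2:6][S:8]1`

The ester group sits on C5, the ring carbon joined to S8 and double-bonded to C7. On the other side of the sulfur stands C6, a methylene carbon joined to S8 and to C3. The ring holds six atoms, and C3 and C4 carry its second carbon-carbon double bond. The whole change as drawn is `COC(=O)[C:5]1=[CH:7][CH:4]=[CH:3][CH2:6][S:8]1>>COC(=O)[C:5](/[CH:7]=[CH:4]\[CH:3]=[CH2:6])=[S:8]`. As drawn, from left to right, this step is a six-electron ring opening of a 2H-thiopyran, in which the bond from sulfur to the saturated ring carbon breaks, to an open-chain thiocarbonyl compound with a cis middle double bond.

Reading the two drawings side by side, S8-C6 breaks and S8-C5 rises to a double bond, which leaves the ester group on a thiocarbonyl carbon. Along the chain, C6-C3 and C4-C7 rise to double bonds, while C3-C4 and C7-C5 drop to single bonds. The saddle point and the minima on both sides were optimised at B3LYP-D3(BJ)/def2-SVP, and every other level here is a single point on those geometries. How high is the climb to that saddle point? How far does the number differ from one level to the next, and what does the reaction energy come to?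

The level here is B3LYP-D3(BJ)/def2-SVP in the gas phase and the kind of energy electronic energy, save where another is named; a barrier is measured from the reactant at its lowest located minimum.

Start with a change of basis set alone. Set against B3LYP-D3(BJ)/def2-SVP, B3LYP-D3(BJ)/6-31G(d)//B3LYP-D3(BJ)/def2-SVP moves the barrier, counted from the reactant at its lowest located minimum, by 0.1 kcal/mol, which counts as about the same, both in electronic energy in the gas phase. Set against B3LYP-D3(BJ)/def2-SVP, B3LYP-D3(BJ)/def2-TZVP//B3LYP-D3(BJ)/def2-SVP moves the barrier, counted from the reactant at its lowest located minimum, by 0.4 kcal/mol, which counts as about the same, both in electronic energy in the gas phase. Two further levels come next. Set against B3LYP-D3(BJ)/def2-SVP, B3LYP/def2-SVP//B3LYP-D3(BJ)/def2-SVP moves the barrier, counted from the reactant at its lowest located minimum, by 0.1 kcal/mol, which counts as about the same, both in electronic energy in the gas phase. Set against B3LYP-D3(BJ)/def2-SVP, B3LYP/6-31G(d)//B3LYP-D3(BJ)/def2-SVP moves the barrier, counted from the reactant at its lowest located minimum, by 0.1 kcal/mol, which counts as about the same, both in electronic energy in the gas phase. One level remains. Set against B3LYP-D3(BJ)/def2-SVP, M06-2X/def2-TZVP//B3LYP-D3(BJ)/def2-SVP raises the barrier, counted from the reactant at its lowest located minimum, by 6.2 kcal/mol, both in electronic energy in the gas phase.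

Now the barriers themselves, in the same order. The reference point is a barrier of 28.5 kcal/mol at B3LYP-D3(BJ)/def2-SVP in the gas phase, in electronic energy, above the reactant at its lowest located minimum. Beside it stands a barrier of 28.6 kcal/mol at B3LYP-D3(BJ)/6-31G(d)//B3LYP-D3(BJ)/def2-SVP in the gas phase, in electronic energy, above the reactant at its lowest located minimum. Next comes a barrier of 28.9 kcal/mol at B3LYP-D3(BJ)/def2-TZVP//B3LYP-D3(BJ)/def2-SVP in the gas phase, in electronic energy, above the reactant at its lowest located minimum. The calculation then gives a barrier of 28.4 kcal/mol at B3LYP/def2-SVP//B3LYP-D3(BJ)/def2-SVP in the gas phase, in electronic energy, above the reactant at its lowest located minimum. The following entry is a barrier of 28.6 kcal/mol at B3LYP/6-31G(d)//B3LYP-D3(BJ)/def2-SVP in the gas phase, in electronic energy, above the reactant at its lowest located minimum. The set closes with a barrier of 34.7 kcal/mol at M06-2X/def2-TZVP//B3LYP-D3(BJ)/def2-SVP in the gas phase, in electronic energy, above the reactant at its lowest located minimum.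

Now the far end of the path, the open-chain thiocarbonyl compound, with the levels in the same order once more. The reference point here is a 19.2 kcal/mol reaction energy at B3LYP-D3(BJ)/def2-SVP in the gas phase, in electronic energy, between the reactant and the product, each at its lowest located minimum. Beside it stands a 19.4 kcal/mol reaction energy at B3LYP-D3(BJ)/6-31G(d)//B3LYP-D3(BJ)/def2-SVP in the gas phase, in electronic energy, between the reactant and the product, each at its lowest located minimum. Next comes a 19.9 kcal/mol reaction energy at B3LYP-D3(BJ)/def2-TZVP//B3LYP-D3(BJ)/def2-SVP in the gas phase, in electronic energy, between the reactant and the product, each at its lowest located minimum. The ring opening then shows a 17.5 kcal/mol reaction energy at B3LYP/def2-SVP//B3LYP-D3(BJ)/def2-SVP in the gas phase, in electronic energy, between the reactant and the product, each at its lowest located minimum. The following entry is a 17.7 kcal/mol reaction energy at B3LYP/6-31G(d)//B3LYP-D3(BJ)/def2-SVP in the gas phase, in electronic energy, between the reactant and the product, each at its lowest located minimum. The set closes with a 24.2 kcal/mol reaction energy at M06-2X/def2-TZVP//B3LYP-D3(BJ)/def2-SVP in the gas phase, in electronic energy, between the reactant and the product, each at its lowest located minimum.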